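`F[B-:2](F)([CH2:1][CH:3]=[CH2:6])[N+:7](C1OCCO1)=[CH2:9]>>F[B:2](F)[N:7](C1OCCO1)[CH2:9][CH2:6][CH:3]=[CH2:1]`

`CC(C)[N+:7]([B-:2](F)(F)[CH2:1][CH:3]=[CH2:6])=[CH2:9]>>CC(C)[N:7]([B:2](F)F)[CH2:9][CH2:6][CH:3]=[CH2:1]`

One class holds both reactions shown: taken from left to right as drawn, either one is a transfer of the allyl group from boron to the imine carbon within the adduct of an allylborane with an imine, over a ring of six, giving an aminoborane.

Both reactions have the same reacting atoms and change the same bonds. On the left-hand side, B2 carries a formal negative charge, two fluorines and an allyl chain attached through C1, with its double bond between C3 and C6. B2 is also bonded to N7, which carries a formal positive charge and a double bond to the methylene carbon C9. On the right-hand side stands an uncharged aminoborane: B2 is bonded to two fluorines and N7, and N7 carries a four-carbon chain running C9, C6, C3, C1, with a terminal double bond between C3 and C1. Between the two sides, C6-C9 forms, C1-B2 breaks, C3-C1 rises to a double bond, and C6-C3 and N7-C9 each drop to a single bond. The one group that is changed is the third substituent on N7. In the 1,3-dioxolan-2-yl member it is a five-membered ring with two oxygens, bonded to N7 through the carbon between those oxygens. In the isopropyl member it is a branched three-carbon group, bonded to N7 through its central carbon. On both sides of each reaction, this group sits on N7, an atom of the bond N7-C9.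

The same structures, those optimised at B3LYP-D3(BJ)/def2-SVP, are used at both levels; one definition serves both members: right-hand side less left-hand side, taken between the reactant and the product, each at its lowest located minimum; the reaction energies compared are electronic ones, for the gas phase; a difference of 1.0 kcal/mol or less is too close to call; above that, the lower reaction energy is the more negative or less positive one.

The 1,3-dioxolan-2-yl member has a reaction energy of -27.1 kcal/mol at B3LYP-D3(BJ)/def2-SVP, the isopropyl member one of -22.6 kcal/mol, so that the 1,3-dioxolan-2-yl member lies 4.5 kcal/mol lower.

The 1,3-dioxolan-2-yl member's reaction energy at B3LYP-D3(BJ)/def2-TZVP amounts to -26.0 kcal/mol, the isopropyl member's to -21.8 kcal/mol: a difference of 4.2 kcal/mol, and the 1,3-dioxolan-2-yl member lies lower.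

Subtracting the 1,3-dioxolan-2-yl member's reaction energy from the isopropyl member's gives the energy of a formal exchange: the isopropyl member's reaction forwards, the 1,3-dioxolan-2-yl member's backwards.

On going from B3LYP-D3(BJ)/def2-SVP to B3LYP-D3(BJ)/def2-TZVP the reaction energy of the 1,3-dioxolan-2-yl member shifts by +1.1 kcal/mol, the one of the isopropyl member by +0.8 kcal/mol; the difference was +4.5 kcal/mol and becomes +4.2 kcal/mol: a change of 0.3 kcal/mol.

For this class the count runs over 182 pairs, which draw on 134 reactions: one reaction energy shifts by 0.9 kcal/mol and a pair's difference by 0.4 kcal/mol (median sizes); in eight pairs out of ten the difference changes by 0.8 kcal/mol at most; a lower member is named at B3LYP-D3(BJ)/def2-SVP in 102 pairs; at B3LYP-D3(BJ)/def2-TZVP that member stays lower in 90, gives way in none, and the call is too close in 12; this pair was itself counted for the class.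

If a pair is a new one of this class, the difference at B3LYP-D3(BJ)/def2-SVP is kept as the estimate at B3LYP-D3(BJ)/def2-TZVP, with 0.8 kcal/mol either way covering eight cases out of ten; of the 102 ranked pairs the ranking survives in 90; a difference changes by 0.4 kcal/mol in the median, a reaction energy on its own shifts by 0.9 kcal/mol: at least twice as much; the 0.8 kcal/mol reflects how the differences scatter, not how accurate either level is.

In this pair the difference changes by 0.3 kcal/mol, within the rule's 0.8 kcal/mol; the 1,3-dioxolan-2-yl member stays the lower member, at B3LYP-D3(BJ)/def2-SVP and at B3LYP-D3(BJ)/def2-TZVP.

How often such an estimate holds was counted on some computed cases of the class; for further cases it may hold less often.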